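`CN(C)[C:9](=[CH2:5])[CH2:3][S@@:7](C)=[O:8]`

Study notes on one step: a dimethylamino group sits on C9, and next to C9 stands the methylene carbon C3, which is bonded to S7; S7 carries a methyl group and the oxygen O8. The reaction as drawn is `CN(C)[C:9](=[CH2:5])[CH2:3][S@@:7](C)=[O:8]>>CN(C)[C:9]([CH2:5][O:8][S:7]C)=[CH2:3]`.

The step drawn here, read from left to right, is a [2,3]-sigmatropic rearrangement of an allylic sulfoxide or selenoxide (the Mislow-Evans type).

The left side is an allylic sulfoxide and also an enamine, with C5 as its terminal methylene and with a drawn configuration at S7. The right side is an allylic sulfenate ester and again an enamine. Its chain runs from the methyl group through S7 and O8 to C5 and on to C9, with C3 as the terminal methylene, and S7 bears two bonds and no stereo mark. C5-O8 forms, joining the oxygen to a carbon. C3-S7 breaks. C9-C3 rises to a double bond. C5-C9 drops to a single bond. S7-O8 drops to a single bond.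

The energies are electronic, in the gas phase; reaction energies are differences between the reactant and the product, each at its lowest located minimum; one set of geometries, optimised at B3LYP-D3(BJ)/def2-SVP, serves both levels.

From B3LYP-D3(BJ)/def2-SVP to B3LYP-D3(BJ)/def2-TZVP this step's reaction energy goes from -9.6 kcal/mol to 4.1 kcal/mol: a shift of +13.7 kcal/mol; the reaction energy's sign turns between the two levels.

Within the class, over 191 counted steps, the shift has a median of +11.6 kcal/mol, eight of ten from +6.4 kcal/mol to +13.1 kcal/mol; this step, one of those counted, lies over that span.

On a further step of the class, its reaction energy at B3LYP-D3(BJ)/def2-SVP plus 11.6 kcal/mol stands for the one at B3LYP-D3(BJ)/def2-TZVP, allowing 5.2 kcal/mol, as far as that span reaches from the median; the margin tells how well the one level can stand in for the other in this class, not how accurate either is.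

Applied to this step, the rule turns -9.6 kcal/mol into 2.0 kcal/mol (plus 11.6 kcal/mol); the value computed at B3LYP-D3(BJ)/def2-TZVP is 4.1 kcal/mol, a gap of 2.1 kcal/mol, inside the margin; the rule aside, 13.7 kcal/mol separates the value at B3LYP-D3(BJ)/def2-SVP from the value at B3LYP-D3(BJ)/def2-TZVP; a step beyond the span's end nearer the median can still lie inside the margin, which is the span's longer side.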